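Ring carbons and a carbonyl carbon surround the amide nitrogen in each of these molecules. In `C(C[CH2:4][C:5](=[O:6])[N:3]1[CH2:2]CN(C[C@@H:1]1C)c1c(C)cc(F)cn1)c1cccc2ncoc21`, compound P, N3 belongs to a piperazine ring: C1 bears a methyl group, and C2 is an unsubstituted ring methylene. C5 holds O6 and the methylene C4, which opens a chain ending on a benzoxazole. The far ring nitrogen carries a pyridine ring with methyl and fluorine substituents. In `C(CC)C[CH2:12][CH2:11][C:10]([N:13]1[CH2:7]SC[C@H:9]1C(=O)N1CCCC1)=[O:8]`, compound Q, N13 belongs to a thiazolidine ring: C7 is the methylene beside sulfur, and C9 bears a carbonyl group joined to a pyrrolidine. C10 holds O8 and the methylene C11, which opens an unbranched alkyl chain. Each nitrogen sits in a saturated ring, flanked by a substituted ring carbon and a methylene, and each carbonyl carbon holds an oxygen and a methylene. The step, each time, is a turn about the bond from carbon to nitrogen in a tertiary amide. The drawings part in the ring and the branch: a methyl group on C1 and a further nitrogen for compound P, a carbonyl group on C9 and sulfur for compound Q. The neural network potential OrbMol v2 gave both geometries and energies. Compound P comes first. In the starting form C1 of compound P stands on the side of O6, and in the final form C2 does. Numbers mean gas-phase electronic energy, measured from the starting minimum. The rotation passes over a saddle point 12.0 kcal/mol above the start for compound P. A single starting conformer stands behind each barrier. The end of compound P lies 1.6 kcal/mol above the start. In the starting form C5-N3 of compound P is 1.37 Å, at the top of the barrier 1.44 Å, in the final form 1.37 Å. C5-C4 of compound P turns as well on the way. The potential imitates ωB97M-V in def2-TZVPD. Compound Q follows. The side of O8 of compound Q is held by C9 in the starting form and by C7 in the final form. Its profile holds a saddle point 17.9 kcal/mol above the start for compound Q and a return barrier of compound Q of 16.0 kcal/mol. The end of compound Q lies 1.9 kcal/mol above the start. C10-N13 of compound Q is 1.37 Å in the starting form, 1.45 Å at the top of the barrier and 1.37 Å in the final form, and C10-O8 of compound Q moves from 1.22 Å through 1.20 Å at the top of the barrier to 1.22 Å. In the starting form C10-C11 of compound Q is 1.51 Å, at the top of the barrier 1.50 Å, in the final form 1.51 Å. The total of the bond angles around N13 of compound Q is 355° in the starting form, about 335° at the top of the barrier and 358° in the final form. The torsion O8-C10-N13-C7 of compound Q moves from about -165° through 61° at the top of the barrier to about 10°, and the dihedral angle O8-C10-N13-C9 of compound Q is about -10° in the starting form, -62° at the top of the barrier and about 170° in the final form. At the top of the barrier both groups on N13 of compound Q lean toward O8, one on each face of the carbonyl plane. The torsion angle C12-C11-C10-O8 of compound Q moves from about -5° through 1° at the top of the barrier to about 95°, and the group joined through C11-C10 of compound Q turns as well. Each molecule has one computed transition state here, and others may exist. The comparison counts from each starting minimum. Compound P passes over a barrier 5.9 kcal/mol lower than that of compound Q. Rings, flanking substituents and chain ends all differ. These are different molecules, so a gap in barrier need not come from the axis alone.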